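Look first at what sits on the reacting atoms of `O=C(C(F)(F)F)/[CH:5]=[CH:3]\[CH2:4][O:2][CH:6]=[CH2:7]`. You see an allyl vinyl ether: O2 links the methylene C4 to the vinyl pair C6 and C7, and C5 carries the trifluoroacetyl group across a cis double bond from C3. What must happen to reach `O=C(C(F)(F)F)[C@H:5]([CH2:7][CH:6]=[O:2])[CH:3]=[CH2:4]`? C7-C5 forms and O2-C4 breaks. C6-O2 rises to a double bond, and so does C4-C3. C7-C6 drops to a single bond, and so does C3-C5. At the saddle point the reacting atoms form a ring of six atoms, a boat, with the enone s-cis.

What would you guess without a computer? The forecaster reasoned that the acyl group on C5 should pair well with the vinyl ether terminus and should pull the barrier below that of the unsubstituted parent. It thought the boat would cost an eclipsing penalty, and it expected the cis substituent to shrink that penalty. For the reaction energy, the forecaster argued that making a carbonyl and a new carbon-carbon bond should pay well, but that the loss of enone conjugation would trim the gain.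

Now a convention: unless something else is named, an energy here is an electronic energy at ωB97M-V/def2-TZVP on geometries from B3LYP-D3(BJ)/def2-SVP in the gas phase, and a barrier is counted from the reactant at its lowest located minimum. For this boat the calculation gives a barrier of 41.8 kcal/mol in electronic energy above the reactant at its lowest located minimum at ωB97M-V/def2-TZVP//B3LYP-D3(BJ)/def2-SVP in the gas phase. On the height of the climb, the blind forecast of 32.0 kcal/mol for the barrier in electronic energy above the reactant at its lowest located minimum at ωB97M-V/def2-TZVP//B3LYP-D3(BJ)/def2-SVP in the gas phase was 9.8 kcal/mol too low. The blind forecast of -17.0 kcal/mol for the reaction energy in electronic energy between the separate, relaxed molecules of the two sides at ωB97M-V/def2-TZVP//B3LYP-D3(BJ)/def2-SVP in the gas phase was 1.8 kcal/mol too low, which counts as a hit.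

Which other numbers belong to the same saddle point? Walk through the kinds of energy. Going from electronic energy to electronic energy with zero-point energy at B3LYP-D3(BJ)/def2-SVP in the gas phase lowers the barrier, counted from the reactant at its lowest located minimum, by 1.5 kcal/mol. The enthalpy of activation is the difference in enthalpy between saddle point and reactant, thermal terms included. Here going from electronic energy to enthalpy at B3LYP-D3(BJ)/def2-SVP in the gas phase lowers the barrier, counted from the reactant at its lowest located minimum, by 1.8 kcal/mol. In harmonic free energy you find a barrier of 41.3 kcal/mol in free energy (harmonic, 1 atm) above the reactant at its lowest located minimum at ωB97M-V/def2-TZVP//B3LYP-D3(BJ)/def2-SVP in the gas phase. Treating the low modes differently leads to a barrier of 40.9 kcal/mol in free energy (low modes after Grimme, 1 atm) above the reactant at its lowest located minimum at ωB97M-V/def2-TZVP//B3LYP-D3(BJ)/def2-SVP in the gas phase, and the other standard state has a barrier of 40.9 kcal/mol in free energy (low modes after Grimme, 1 M) above the reactant at its lowest located minimum at ωB97M-V/def2-TZVP//B3LYP-D3(BJ)/def2-SVP in the gas phase.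

What do other levels say on the same geometries? On the geometries optimised at B3LYP-D3(BJ)/def2-SVP, the saddle point's and those of the minima on both sides, the barrier in electronic energy above the reactant at its lowest located minimum in the gas phase comes to 33.6 kcal/mol at B3LYP-D3(BJ)/def2-SVP, 36.1 kcal/mol at B3LYP/6-31G(d), 42.0 kcal/mol at M06-2X/6-311+G(d,p), 42.3 kcal/mol at M06-2X/6-31G(d) and 41.8 kcal/mol at ωB97M-V/def2-TZVP.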